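The question: for `Fc1cc(F)cc([C:5]2=[CH:10][CH2:4][CH:7]=[CH:8][CH2:6]2)c1>>Fc1cc(F)cc(-[c:5]2[cH:10][cH:4][cH:7][cH:8][cH:6]2)c1.[H][H]`, what do the making of H4-H6 and the breaking of H4-C4 and C6-H6 involve at the named atoms, and what barrier does this step have in two kinds of calculation?

As drawn, from left to right, this step is a loss of dihydrogen from a cyclohexa-1,4-diene to an arene.

The reactant is a six-membered carbon ring with two drawn double bonds, C10-C5 and C8-C7. Between them stand two ring methylene groups: C4 links C10 to C7, and C6 links C5 to C8. C4 and C6 lie opposite each other in the ring, three ring bonds apart along either side. Each of these two carbons bears two hydrogens. One of the pair on C4 is H4, and one of the pair on C6 is H6; the other hydrogen on each carbon stays where it is. C10, C7 and C8 each bear one hydrogen, and C5 bears none. C5 carries the one substituent of the ring, a phenyl group with a fluorine atom at both meta positions, and neither fluorine stands on a reacting atom. No carbon-carbon bond forms or breaks as drawn, and the ring remains six-membered.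

On the right of the arrow stand `Fc1cc(F)cc(-[c:5]2[cH:10][cH:4][cH:7][cH:8][cH:6]2)c1` and `[H][H]`. H4 and H6, each bonded to carbon in the reactant, are now bonded to each other in dihydrogen. New in the arene is the benzene ring: C4-C10, C4-C7, C5-C6 and C6-C8 gain double-bond character, C10-C5 and C8-C7 are no longer localised double bonds, and C4 and C6 each bear one hydrogen.

Both barriers are electronic energies in the gas phase, counted from the reactant at its lowest located minimum, on geometries from B3LYP-D3(BJ)/def2-SVP. From B3LYP/def2-SVP to B3LYP-D3(BJ)/def2-SVP this step's barrier goes from 48.6 kcal/mol to 46.3 kcal/mol: by -2.3 kcal/mol. The 73 steps of its class computed alike show -2.3 kcal/mol in the median for that change, eight of ten between -2.5 kcal/mol and -1.8 kcal/mol: this step lies inside that span. What to allow for on a next step of this class computed alike: 0.5 kcal/mol around the barrier at B3LYP/def2-SVP with the class's median added, as in eight of ten or more of these steps. For this step too the sum came within the allowance: 46.3 kcal/mol, 0.0 kcal/mol from its barrier at B3LYP-D3(BJ)/def2-SVP; taken as it is, the barrier at B3LYP/def2-SVP misses that at B3LYP-D3(BJ)/def2-SVP by 2.3 kcal/mol; this step is itself among the 73 steps counted.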